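Two methyl groups and one aldehyde group sit on the reacting carbons of this step, and the reaction as drawn places them: `C/[CH:2]=[CH:7]\[CH:9]=[CH2:3].C/[CH:8]=[CH:1]/C=O>>C[C@@H:2]1[CH:7]=[CH:9][CH2:3][C@@H:8](C)[C@@H:1]1C=O`. As drawn, from left to right, this step is a Diels-Alder reaction. The diene offers a chain of four reacting carbons, C2, C7, C9 and C3: C7-C2 and C3-C9 are its double bonds, and a single bond links C7 to C9. Its C3 end is a bare methylene. Its C2 end carries a methyl group and one hydrogen, and that methyl group is drawn cis to C9 across the double bond to C7. C7 and C9 each carry one hydrogen. The partner is an unsaturated aldehyde with one reacting double bond, C8-C1. C8 bears a methyl group and C1 bears the aldehyde group, and these two groups are drawn trans across that double bond. The carbon-oxygen double bond of the aldehyde group stands outside the bonds that change. Two bonds form. The bond C3-C8 forms between the methylene end of the diene and the methyl-bearing carbon of the partner. The bond C2-C1 forms between the methyl-bearing end of the diene and the aldehyde-bearing carbon. C9-C7 rises to a double bond. C3-C9 drops to a single bond, C7-C2 drops to a single bond, and C8-C1 drops to a single bond. At the transition state the reacting atoms form a ring of six atoms, and its shape is exo, with the carbonyl group of the aldehyde s-cis to the reacting double bond C8-C1. The product is a cyclohexene with three stereocentres, each drawn with a defined configuration: C2 bears the methyl group of the diene, C8 bears the methyl group of the partner, and C1 bears the aldehyde group. Geometries from B3LYP-D3(BJ)/def2-SVP; on them electronic energies in the gas phase, barriers from the separated molecules. 17.6 kcal/mol at B3LYP-D3(BJ)/def2-SVP, 25.5 kcal/mol at ωB97M-V/def2-TZVP: this step's barrier moves by +7.9 kcal/mol between the two. For that change the class's median is +6.7 kcal/mol over 3,831 steps computed alike; eight of ten lie between +4.2 kcal/mol and +8.0 kcal/mol; this step lies inside that span. What to allow for on a next step of this class computed alike: 2.5 kcal/mol around the barrier at B3LYP-D3(BJ)/def2-SVP with the class's median added, as in eight of ten or more of these steps. On this step itself 17.6 kcal/mol with the median added gives 24.3 kcal/mol, 1.2 kcal/mol from the 25.5 kcal/mol at ωB97M-V/def2-TZVP: within that allowance.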